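The bonds to be made and broken are read from `FC(F)(F)[C:9]#[N+:3][O-:8].O=C1C=C(Br)C(=O)[CH:4]=[CH:1]1>>O=C1C=C(Br)C(=O)[C@@H:4]2[O:8][N:3]=[C:9](C(F)(F)F)[C@H:1]12`: C9-C1 and O8-C4 form, and no pair of atoms loses its link. The step drawn here, read from left to right, is a 1,3-dipolar cycloaddition of a nitrile oxide to an alkene. The nitrile oxide `FC(F)(F)[C:9]#[N+:3][O-:8]` is trifluoroacetonitrile oxide. Its trifluoromethyl group stands on C9, C9 is triple-bonded to N3, and N3 carries a formal positive charge and is bonded to O8, which carries a formal negative charge. The alkene partner `O=C1C=C(Br)C(=O)[CH:4]=[CH:1]1` is a monobromo para-benzoquinone: a six-membered carbon ring with two carbonyl groups opposite each other and two carbon-carbon double bonds. One of these double bonds bears the bromine. The other is C1-C4, and each of its carbons has one hydrogen and one carbonyl carbon as neighbours. The bromine stands on neither C1 nor C4; its carbon is attached to the carbonyl carbon that neighbours C4. The product `O=C1C=C(Br)C(=O)[C@@H:4]2[O:8][N:3]=[C:9](C(F)(F)F)[C@H:1]12` is a neutral fused bicycle. Its new five-membered ring runs through C4, O8, N3, C9 and C1 and shares C1-C4 with the six-membered ring. C1-C4 drops to a single bond, and C9-N3, triple in the nitrile oxide, is a double bond in the new ring. The oxygen end of the dipole is joined to C4, and the carbon end, with its trifluoromethyl group, to C1. Both C1 and C4 are drawn as stereocentres, each keeping its hydrogen. The geometries come from B3LYP-D3(BJ)/def2-SVP and stay the same at both levels; a reaction energy is the difference between the separate, relaxed molecules of the two sides; the comparison is of electronic energies in the gas phase. From B3LYP/def2-SVP to B3LYP-D3(BJ)/def2-SVP this step's reaction energy goes from -30.5 kcal/mol to -37.6 kcal/mol; that is a shift of -7.1 kcal/mol. In this class, with 1,539 steps counted, the shift has a median of -7.3 kcal/mol, eight of ten from -8.8 kcal/mol to -5.9 kcal/mol; this step is among those counted and lies inside that span. Given a further step of the class, the estimate of the reaction energy at B3LYP-D3(BJ)/def2-SVP is the value at B3LYP/def2-SVP less 7.3 kcal/mol, allowing 1.5 kcal/mol, that span's farthest reach from its median; such a margin covers the move from one level to the other and says nothing of the error left at the second. Applied to this step, the rule turns -30.5 kcal/mol into -37.8 kcal/mol (less 7.3 kcal/mol), where B3LYP-D3(BJ)/def2-SVP gives -37.6 kcal/mol, 0.2 kcal/mol away, inside the margin. This step's reaction energy is better taken from ωB97M-V/def2-TZVP, which on the same geometries gives -45.0 kcal/mol.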